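`CCOC(=O)c1cc[c:6]([O:4]/[CH:3]=[N:9]/C)nc1`

What is the barrier of this step, and which number does that word stand for once the kind of energy and the starting point of the count are named?

C6-N9 forms and C6-O4 breaks. The step as drawn is `CCOC(=O)c1cc[c:6]([O:4]/[CH:3]=[N:9]/C)nc1>>CCOC(=O)c1cc[c:6]([N:9](C)[CH:3]=[O:4])nc1`. As drawn, from left to right, this step is a Chapman rearrangement.

In the reactant, O4 joins the ring carbon C6 to C3, and C3 carries a hydrogen and a double bond to N9, which bears a methyl group. In the product, N9 is bonded to C6, to C3 and to its methyl group, and C3 carries a hydrogen and a double bond to O4. The ring carbon C6 thus changes its neighbour from O4 to N9. Along the way C3-N9 drops to a single bond and O4-C3 rises to a double bond. The six-membered ring and its ethyl ester group are drawn alike on both sides.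

How high is the saddle point between these two structures? Does that value stay the same from one kind of energy to the next? From which minimum is it counted? Where does the step lead?

A convention comes ahead of any value: unless something else is named, barriers are counted from the reactant at its lowest located minimum and given in electronic energy, in the gas phase, at ωB97M-V/def2-TZVP//B3LYP-D3(BJ)/def2-SVP. The calculation gives a barrier that comes to 36.8 kcal/mol in electronic energy above the reactant at its lowest located minimum at ωB97M-V/def2-TZVP//B3LYP-D3(BJ)/def2-SVP in the gas phase.

The next kind of energy carries the zero-point term, and there the step has a barrier that comes to 35.4 kcal/mol in electronic energy with zero-point energy above the reactant at its lowest located minimum at ωB97M-V/def2-TZVP//B3LYP-D3(BJ)/def2-SVP in the gas phase. Enthalpy is the following rung of the ladder, with a barrier that comes to 35.2 kcal/mol in enthalpy above the reactant at its lowest located minimum at ωB97M-V/def2-TZVP//B3LYP-D3(BJ)/def2-SVP in the gas phase. Free energy brings the step to a barrier that comes to 35.9 kcal/mol in free energy (harmonic, 1 atm) above the reactant at its lowest located minimum at ωB97M-V/def2-TZVP//B3LYP-D3(BJ)/def2-SVP in the gas phase. Going from electronic energy to free energy (harmonic, 1 atm) at B3LYP-D3(BJ)/def2-SVP in the gas phase moves the barrier, counted from the reactant at its lowest located minimum, by 0.9 kcal/mol: the two values count as about the same.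

The treatment of low modes after Grimme places the entropy of each vibration between that of a harmonic oscillator and that of a free rotor, closer to the rotor the softer the vibration, while zero-point energy and enthalpy stay harmonic. With that treatment the step has a barrier that comes to 35.7 kcal/mol in free energy (low modes after Grimme, 1 atm) above the reactant at its lowest located minimum at ωB97M-V/def2-TZVP//B3LYP-D3(BJ)/def2-SVP in the gas phase. Going from electronic energy to free energy (low modes after Grimme, 1 atm) at B3LYP-D3(BJ)/def2-SVP in the gas phase lowers the barrier, counted from the reactant at its lowest located minimum, by 1.1 kcal/mol.

The standard state is the remaining setting on this ladder. Changing it, the harmonic treatment gives a barrier that comes to 35.9 kcal/mol in free energy (harmonic, 1 M) above the reactant at its lowest located minimum at ωB97M-V/def2-TZVP//B3LYP-D3(BJ)/def2-SVP in the gas phase. The treatment of low modes gives a barrier that comes to 35.7 kcal/mol in free energy (low modes after Grimme, 1 M) above the reactant at its lowest located minimum at ωB97M-V/def2-TZVP//B3LYP-D3(BJ)/def2-SVP in the gas phase.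

There remains the zero of the count. The step starts from one molecule, so no separated partners enter the question. The path itself begins at a minimum of its own, and from that starting point the calculation finds a barrier that comes to 37.2 kcal/mol in electronic energy above the minimum at the reactant end of the path at ωB97M-V/def2-TZVP//B3LYP-D3(BJ)/def2-SVP in the gas phase.

Where does the step lead? The step has a reaction energy of -21.3 kcal/mol in electronic energy between the minima at the two ends of the path at ωB97M-V/def2-TZVP//B3LYP-D3(BJ)/def2-SVP in the gas phase. It shows a reaction energy of -25.2 kcal/mol in electronic energy between the minima at the two ends of the path at B3LYP-D3(BJ)/def2-SVP in the gas phase.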